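`C[C:2](N)=[CH2:1].[H]/N=[CH:6]\ON`

Let us start with the bonds. C1-C6 forms and C2-H6 forms, while C6-H6 breaks; C2-C1, drawn double in the alkene, drops to a single bond. The two molecules on the board are `C[C:2](N)=[CH2:1]` and `[H]/N=[CH:6]\ON`, and what we want at the end is `[H]/N=[C:6](/ON)[CH2:1][CH:2](C)N`.

We read the structures slowly. C1 is the methylene end of the alkene, and C2 carries a methyl group and an amino group. C6 is the imine carbon; it holds H6 and an oxygen that bears an amino group of its own. In the product C6 is joined to C1, and the former H6 sits on C2. The hydrogen leaves the carbon that takes up the methylene end. At the saddle point the reacting atoms C1, C2, H6 and C6 form a ring of four atoms.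

What do we still want to know? How high is the barrier for such a step? And how does the number depend on the level that we put on the same set of structures?

We need a convention now: barriers are counted from the separated molecules; unless something else is named they are given in electronic energy, in the gas phase, at B3LYP-D3(BJ)/def2-SVP. All structures were optimised at B3LYP-D3(BJ)/def2-SVP, and the other levels are single points on them. For the step as optimised we get a barrier in electronic energy above the separated molecules at B3LYP-D3(BJ)/def2-SVP in the gas phase that comes to 54.3 kcal/mol.

Next we take this level without its dispersion term, and we find a barrier in electronic energy above the separated molecules at B3LYP/def2-SVP//B3LYP-D3(BJ)/def2-SVP in the gas phase that comes to 60.0 kcal/mol. Set against the geometry's own level, going from B3LYP-D3(BJ)/def2-SVP to B3LYP/def2-SVP//B3LYP-D3(BJ)/def2-SVP, in electronic energy in the gas phase, raises the barrier, counted from the separated molecules, by 5.7 kcal/mol.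

Then comes the remaining level, and there we have a barrier in electronic energy above the separated molecules at M06-2X/def2-TZVP//B3LYP-D3(BJ)/def2-SVP in the gas phase that comes to 60.1 kcal/mol. Against our starting point once again, going from B3LYP-D3(BJ)/def2-SVP to M06-2X/def2-TZVP//B3LYP-D3(BJ)/def2-SVP, in electronic energy in the gas phase, raises the barrier, counted from the separated molecules, by 5.8 kcal/mol.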